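Read from `FC(F)(F)c1ccc([N:2]=[N+:7]=[N-:6])cc1.CO[C:1]#[C:4]C>>CO[c:1]1[n:2](-c2ccc(C(F)(F)F)cc2)[n:7][n:6][c:4]1C`, the bonds to be made are N2-C1 and N6-C4, and no link between two atoms is drawn as cut. As drawn, from left to right, this step is a 1,3-dipolar cycloaddition of an azide to an alkyne. The azide `[N-:6]=[N+:7]=[N:2]c1ccc(C(F)(F)F)cc1` is an aryl azide: a benzene ring carries the azide group at one carbon and a trifluoromethyl group at the para carbon. Its three nitrogen atoms form a chain, with N2 on the benzene ring, N7 in the middle and N6 at the free end, where it bears no substituent. N7 carries a formal positive charge and N6 a formal negative charge, and N2-N7 and N7-N6 are both drawn as double bonds. The alkyne `C[C:4]#[C:1]OC` has C1 and C4 joined by a triple bond. C1 bears the oxygen of a methoxy group, C4 bears a methyl group, and neither carbon bears hydrogen. The product `CO[c:1]1[c:4](C)[n:6][n:7][n:2]1-c1ccc(C(F)(F)F)cc1` is a triazole, a five-membered ring of three nitrogen atoms and two carbon atoms, and it carries no formal charge. In this ring the aryl group on N2 stands next to the methoxy group on C1, and the methyl group on C4 stands next to the unsubstituted N6. N2-N7, N7-N6 and C1-C4 are all ring bonds of the product. The geometries come from B3LYP-D3(BJ)/def2-SVP; the barriers, electronic energies in the gas phase, count from the complex of the two partners. 19.8 kcal/mol at B3LYP/def2-SVP, 20.7 kcal/mol at B3LYP-D3(BJ)/def2-SVP: this step's barrier moves by +0.9 kcal/mol between the two. Of its class 34 steps are computed alike: for them that move has a median of -1.1 kcal/mol, and eight of ten lie between -2.0 kcal/mol and -0.1 kcal/mol: this step lies over the upper end of that span. Take the barrier at B3LYP/def2-SVP of a next step computed alike and add the median of its class; the barrier at B3LYP-D3(BJ)/def2-SVP should lie within 1.0 kcal/mol of that: the sum lay that near in eight of ten or more of the steps counted. This step's own barriers, 19.8 kcal/mol at B3LYP/def2-SVP and 20.7 kcal/mol at B3LYP-D3(BJ)/def2-SVP, differ by 0.9 kcal/mol; the class's median added gives a sum of 18.7 kcal/mol, 2.0 kcal/mol away: outside the allowance; on this step the median added makes the miss larger, not smaller. This step is itself among the 34 steps counted.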